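As drawn, the nitrone `CC(=O)/[CH:7]=[N+:2](/C)[O-:6]` joins C7 to N2 by a double bond. C7 carries an acetyl group and one hydrogen, and N2 carries a methyl group and O6, with a formal positive charge on N2 and a formal negative charge on O6. The enol ether `CCO[C:9](C)=[CH2:3]` has a double bond between C9 and C3. C9 carries an ethoxy group and a methyl group, whereas C3 is a bare methylene end.

C7, N2 and O6 of the first molecule and C9 and C3 of the second make up a ring of five atoms, and two bonds form in either connectivity. In one, drawn as `CC(=O)/[CH:7]=[N+:2](/C)[O-:6].CCO[C:9](C)=[CH2:3]>>CCO[C@@:9]1(C)[O:6][N:2](C)[C@@H:7](C(C)=O)[CH2:3]1`, C7-C3 forms and O6-C9 forms, giving `CCO[C@]1(C)C[C@H](C(C)=O)N(C)O1`. In the other, drawn as `CC(=O)/[CH:7]=[N+:2](/C)[O-:6].CCO[C:9](C)=[CH2:3]>>CCO[C@@:9]1(C)[C@@H:7](C(C)=O)[N:2](C)[O:6][CH2:3]1`, C7-C9 forms and O6-C3 forms, giving `CCO[C@:9]1(C)[CH2:3][O:6][N:2](C)[C@@H:7]1C(C)=O`. In both, C7-N2 drops to a single bond, and the former alkene bond between C3 and C9 drops to a single bond. Each connectivity comes in an endo and an exo form, with the methyl group on the alkene as the reference group. The exo forms lead to `CCO[C@@]1(C)C[C@H](C(C)=O)N(C)O1` and `CCO[C@@]1(C)CON(C)[C@@H]1C(C)=O`. That makes four paths: the endo and exo substituted carbon at oxygen paths, and the endo and exo substituted carbon at carbon paths.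

From the structures the forecaster reasoned that the acetyl group would make C7 the electrophilic end of the nitrone. It reasoned that the ethoxy group would make C3 the nucleophilic end of the alkene. The forecaster expected that pairing C3 with C7 and O6 with C9 would be the well-matched combination. The forecaster argued that the two paths joining C9 to C7 should sit much higher because that bond would be electronically mismatched. Within each connectivity the forecaster expected that the exo path would lie lower. It reasoned that the exo form would keep the ethoxy group away from the methyl group on N2 and from the acetyl group, but it was mistaken about the first, since the exo form puts the ethoxy group on the side of N2 and its methyl group. The forecaster expected that the endo path joining C9 to C7 would be the highest of all because the ethoxy group would press against the acetyl group on C7.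

Here the level is ωB97M-V/def2-TZVP//B3LYP-D3(BJ)/def2-SVP in the gas phase, energies are told in electronic energy and a barrier is measured from the separated molecules, save where something else is named. The blind forecast that the barriers would rise in the order the exo substituted carbon at oxygen path, the endo substituted carbon at oxygen path, the exo substituted carbon at carbon path and the endo substituted carbon at carbon path holds as far as the calculation tells them apart: in rising order of the barrier in electronic energy above the separated molecules at ωB97M-V/def2-TZVP//B3LYP-D3(BJ)/def2-SVP in the gas phase: the exo substituted carbon at oxygen path, 13.4 kcal/mol, and the endo substituted carbon at oxygen path, 14.2 kcal/mol, about the same; the exo substituted carbon at carbon path, 20.9 kcal/mol; the endo substituted carbon at carbon path, 23.2 kcal/mol.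

Between the two paths that bond O6 to C9, the barrier in electronic energy above the separated molecules at ωB97M-V/def2-TZVP//B3LYP-D3(BJ)/def2-SVP in the gas phase of the exo substituted carbon at oxygen path and that of the endo substituted carbon at oxygen path lie 0.8 kcal/mol apart, which counts as about the same. The exo substituted carbon at oxygen path and the endo substituted carbon at oxygen path lie too close to name a winner. Beside the exo path that joins C7 to C9, the barrier in electronic energy above the separated molecules at ωB97M-V/def2-TZVP//B3LYP-D3(BJ)/def2-SVP in the gas phase of the exo substituted carbon at oxygen path lies 7.5 kcal/mol below that of the exo substituted carbon at carbon path. Beside the endo path that joins C7 to C9, the barrier in electronic energy above the separated molecules at ωB97M-V/def2-TZVP//B3LYP-D3(BJ)/def2-SVP in the gas phase of the exo substituted carbon at oxygen path lies 9.8 kcal/mol below that of the endo substituted carbon at carbon path.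

What sets the four transition states apart? The bond orders are of Wiberg's kind, in the IAO basis and the charges are IAO charges, at B3LYP-D3(BJ)/def2-SVP. The forming bonds are the place to begin. The two forming bonds have made 35% of their change in bond order on average at the transition state of the endo substituted carbon at oxygen path, and the transition state of the endo substituted carbon at oxygen path is early. The two forming bonds have made 36% of their change in bond order on average at the transition state of the exo substituted carbon at oxygen path, and the transition state of the exo substituted carbon at oxygen path is early. Turning to the connectivity that joins C7 to C9, the two forming bonds have made 42% of their change in bond order on average at the transition state of the endo substituted carbon at carbon path, and the transition state of the endo substituted carbon at carbon path is central. In its exo form, the two forming bonds have made 43% of their change in bond order on average at the transition state of the exo substituted carbon at carbon path, and the transition state of the exo substituted carbon at carbon path is central. The calculation also assigns each transition state a synchronicity. Where C9 meets O6, the transition states show a synchronicity of 0.83 at the transition state of the endo substituted carbon at oxygen path and a synchronicity of 0.85 at the transition state of the exo substituted carbon at oxygen path. Where C9 meets C7, they show a synchronicity of 0.89 at the transition state of the endo substituted carbon at carbon path and a synchronicity of 0.88 at the transition state of the exo substituted carbon at carbon path.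

The charges on the nitrone atoms come next. In rising order of the charge on C7 at the transition state: the endo substituted carbon at carbon path, -0.14 e, and the exo substituted carbon at carbon path, -0.12 e, about the same; the endo substituted carbon at oxygen path, -0.08 e, and the exo substituted carbon at oxygen path, -0.07 e, about the same. Does the charge on C7 go along with the barrier here? Among the four paths, in every pair that differs in both, the lower barrier in electronic energy above the separated molecules at ωB97M-V/def2-TZVP//B3LYP-D3(BJ)/def2-SVP in the gas phase goes with the less negative charge on C7 at the transition state; in one further pair the barrier differs though that charge does not. The next atom to look at is O6. In rising order of the charge on O6 at the transition state: the endo substituted carbon at oxygen path, -0.49 e, and the exo substituted carbon at oxygen path, -0.48 e, about the same; the endo substituted carbon at carbon path, -0.38 e, and the exo substituted carbon at carbon path, -0.38 e, about the same. Does the charge on O6 go along with the barrier here? Among the four paths, in every pair that differs in both, the lower barrier in electronic energy above the separated molecules at ωB97M-V/def2-TZVP//B3LYP-D3(BJ)/def2-SVP in the gas phase goes with the more negative charge on O6 at the transition state; in one further pair the barrier differs though that charge does not. The alkene carbons C3 and C9 come next. The optimised structures have C3 with a charge of -0.35 e at the transition state of the endo substituted carbon at oxygen path and C9 with a charge of 0.27 e. Its exo counterpart has C3 with a charge of -0.34 e at the transition state of the exo substituted carbon at oxygen path and C9 with a charge of 0.27 e. Where C9 meets C7, the endo structure has C9 with a charge of 0.18 e at the transition state of the endo substituted carbon at carbon path and C3 with a charge of -0.22 e, and the exo structure has C9 with a charge of 0.17 e at the transition state of the exo substituted carbon at carbon path and C3 with a charge of -0.22 e.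

Now the reaction energies. In rising order of the reaction energy in electronic energy between the separate, relaxed molecules of the two sides at ωB97M-V/def2-TZVP//B3LYP-D3(BJ)/def2-SVP in the gas phase: the exo substituted carbon at oxygen path, -37.5 kcal/mol, and the endo substituted carbon at oxygen path, -36.6 kcal/mol, about the same; the endo substituted carbon at carbon path, -26.3 kcal/mol, and the exo substituted carbon at carbon path, -26.0 kcal/mol, about the same. Does the reaction energy go along with the barrier here? Among the four paths, in every pair that differs in both, the lower barrier in electronic energy above the separated molecules at ωB97M-V/def2-TZVP//B3LYP-D3(BJ)/def2-SVP in the gas phase goes with the lower reaction energy between the separate, relaxed molecules of the two sides; in one further pair the barrier differs though the reaction energy does not.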